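What the forecaster could see in this case was limited to the structures, the bonds that change, the level and the medium; every number of the calculation lay out of its sight. The step as drawn is `CC[C:6]1=[CH:2][CH:8]=[CH:1]C1.CC(=O)[C:4]#[CH:7]>>CC[C@@:6]12C[C@@H:1]([CH:8]=[CH:2]1)[CH:7]=[C:4]2C(C)=O`. As drawn, from left to right, this step is a Diels-Alder reaction with an alkyne as the dienophile. Turning an acyl group about its bond to the alkyne carbon can give more than one saddle point, and only one of them is given here, so its barrier is not shown to be the lowest; in a check of twelve reactions of ester and ketone alkynes (b3lyp-d3bj with def2-svp, three starts each, one group turned) two or three were found, the next about as high as the lowest on ten. Partner A is `CC[C:6]1=[CH:2][CH:8]=[CH:1]C1`, which bears C1, C2, C6 and C8, and partner B is `[CH:7]#[C:4]C(C)=O`, which bears C4 and C7.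

Partner A is a ring of five carbon atoms. Its double bonds run between C6 and C2 and between C8 and C1, and an ethyl group stands on C6. Partner B has a triple bond between C4 and C7, with an acetyl group on C4 and a hydrogen on C7. Two bonds form, C6-C4 and C1-C7, so C6, C2, C8, C1, C7 and C4 come to make up a new ring of six atoms. C6-C2 and C8-C1 drop to single bonds, C2-C8 rises to a double bond, and C4-C7 drops to a double bond. C6 ends as a quaternary carbon.

From these structures the forecaster reasoned that the acetyl group should concentrate acceptor character on C7. It reasoned that the ethyl group should push donor character onto C1. The forecaster concluded that C1 would pair best with C7 and that C1-C7 should be well ahead at the transition state. C6-C4 was thought to lag, since its electronic match would be weaker and it would join two substituted carbons. The forecaster expected C6-C4 to stay clearly longer than C1-C7. It argued that the carbonyl group should lower the barrier relative to an unactivated alkyne. It judged that the forming quaternary centre should raise the barrier somewhat. The forecaster expected a strongly exothermic step, and it concluded that the transition state should come early.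

The optimised saddle point has a C1-C7 distance of 1.97 Å at the transition state. The forecast of 2.15 Å for C1-C7 turned out 0.18 Å too long. At the other new bond the structure has a C6-C4 distance of 2.89 Å. The forecast of 2.45 Å for C6-C4 turned out 0.44 Å too short. For comparison, the path closes with a C1-C7 distance of 1.53 Å at the product end of the path and a C6-C4 distance of 1.56 Å.

By bond order is meant the Wiberg bond order in the IAO basis, at B3LYP-D3(BJ)/def2-SVP. In the saddle-point structure the forming bonds carry a bond order of 0.46 for C1-C7 at the transition state and a bond order of 0.11 for C6-C4. Within partner A the structure shows a bond order of 1.34 for C2-C8, a bond order of 1.54 for C6-C2 and a bond order of 1.39 for C8-C1. Partner B shows a bond order of 2.37 for C4-C7. Set against the two ends of the path, C1-C7 stands at 46% of its change in bond order, while C6-C4 stands at 11% of its change in bond order. The two forming bonds have made 28% of their change in bond order on average. The blind forecast that the transition state would be early holds: this is an early transition state. The path runs in two stages through a single transition state, with no minimum between them.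

Among the frontier orbitals of the separated partners, the gap from the HOMO of partner A to the LUMO of partner B at B3LYP-D3(BJ)/def2-SVP, 4.0 eV, is smaller than the gap from the HOMO of partner B to the LUMO of partner A at B3LYP-D3(BJ)/def2-SVP, 6.9 eV. The energetics come next, and unless something else is named, barriers are counted from the separated molecules and given in electronic energy, in the gas phase, at ωB97X-D/def2-TZVP//B3LYP-D3(BJ)/def2-SVP. Over the whole step the calculation gives a reaction energy of -38.6 kcal/mol in electronic energy between the separate, relaxed molecules of the two sides at ωB97X-D/def2-TZVP//B3LYP-D3(BJ)/def2-SVP in the gas phase. Distortion and interaction at the saddle point form a separate account. The 10.6 kcal/mol of electronic energy to distort partner A, the 11.2 kcal/mol of electronic energy to distort partner B and the electronic interaction energy of -16.4 kcal/mol between them add up to the barrier of 5.4 kcal/mol in electronic energy above the separated molecules at B3LYP-D3(BJ)/def2-SVP in the gas phase. For the climb that the step must make, the calculation arrives at a barrier of 13.3 kcal/mol in electronic energy above the separated molecules at ωB97X-D/def2-TZVP//B3LYP-D3(BJ)/def2-SVP in the gas phase. The blind forecast of 20.0 kcal/mol for the barrier in electronic energy above the separated molecules at ωB97X-D/def2-TZVP//B3LYP-D3(BJ)/def2-SVP in the gas phase turned out 6.7 kcal/mol too high.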